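`N#Cc1ccc([S@:1](=O)[O:6][CH2:8][C:2]#[CH:9])cc1`

When C9-S1 forms and C8-O6 breaks in `N#Cc1ccc([S@:1](=O)[O:6][CH2:8][C:2]#[CH:9])cc1>>N#Cc1ccc([S@@:1](=O)([CH:9]=[C:2]=[CH2:8])=[O:6])cc1`, what kind of step is this, and what barrier belongs to it?

As drawn, from left to right, this step is a [2,3] rearrangement of a propargyl sulfinate to an allenyl sulfone. In the reactant, S1 carries three groups: an oxo oxygen, an aryl ring with a para cyano group, and O6. O6 is bonded to the methylene carbon C8, and C8 is bonded to C2, which is joined by a triple bond to the terminal carbon C9, a carbon with one hydrogen. The new bond joins S1 to this alkyne end of the chain. In the product, C9 is bonded to S1, and C8 is the methylene end of the allene. O6-S1 rises to a double bond, and S1 bears two oxo oxygens beside the aryl ring and C9. In the chain, C2-C8 rises to a double bond, and C9-C2, drawn triple in the reactant, is drawn double in the product, with C2 as the central carbon of the allene. At the saddle point the reacting atoms S1, O6, C8, C2 and C9 form a ring of five atoms.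

The geometries are those optimised in the gas phase, and a solvent model enters by single-point energies on them; a barrier is counted from the reactant at its lowest located minimum; barriers are told in electronic energy, at B3LYP-D3(BJ)/def2-SVP. In the gas phase this step's barrier is 33.1 kcal/mol; in a conductor-like polarizable continuum model of acetonitrile it is 31.2 kcal/mol; the shift with the change of medium is -1.9 kcal/mol. Across the 79 steps counted in this class, this change of medium moves the barrier by -1.9 kcal/mol in the median; -3.1 kcal/mol to -1.3 kcal/mol covers eight of ten steps; this step is one of the counted; it lies within that span. For a further step that belongs to this class, take 1.9 kcal/mol off the value in the gas phase, and the result estimates that step's barrier in the conductor-like model of acetonitrile, in most cases within 1.2 kcal/mol (so far does the span reach from its median); that margin is on the change of medium alone; more than half of the median shift is margin here (1.2 kcal/mol of 1.9 kcal/mol): the direction carries to a further step, the size much less so. Put to this step, the rule gives 33.1 kcal/mol less 1.9 kcal/mol, or 31.2 kcal/mol: to the tenth the barrier computed in the conductor-like model of acetonitrile; with nothing taken off the gap would be 1.9 kcal/mol.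

How often such an estimate holds was counted on some computed cases of the class; for further cases it may hold less often.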